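A: Begin with what the forecaster could see. It had the two drawn structures, `[H]/N=C\C(N)=C/C` going to `[H]/N=C1/C(C)C1N`, the list of bonds that change, the method and the medium. It saw no energy, no length and no bond order.

B: And what do the drawings themselves say?

A: The labelled reaction is `[H]/N=[CH:9]\[C:3](N)=[CH:2]/C>>[H]/N=[C:9]1\[CH:3](N)[CH:2]1C`. H9 sits on the imine carbon C9 in the open chain. In the product it sits on C3, the carbon that bears the amino group. So C9-H9 breaks and C3-H9 forms. C9-C2 forms as well and closes a three-membered ring of C9, C3 and C2, with the imine nitrogen outside it. C3-C2 drops to a single bond.

B: How did the forecaster get from there to a barrier?

A: The forecaster reasoned that the hydrogen would have to pass through a bridged arrangement between C9 and C3 while the conjugated system was being taken apart. It reasoned that the new carbon-carbon bond would have to close in the same step, toward a small ring. The forecaster concluded that no easy route should exist for a neutral closed-shell molecule, and it expected a barrier of the kind that it thought usual for a hydrogen shift joined to a ring closure.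

B: And the look of the saddle point?

A: The forecaster thought that the product should lose the conjugation of the starting chain, and it therefore expected a late transition state. The ring was expected to be largely made and the hydrogen mostly handed over. For C3-H9 it expected a bond stretched but clearly present. For C9-C2 it expected a distance still beyond that of a normal bond.

B: Then the geometry. Where is the hydrogen at the saddle point?

A: The reacting atoms form a ring of four atoms there. The optimised structure has C3-H9 at 1.70 Å at the transition state, and the forecast of 1.35 Å for C3-H9 is 0.35 Å shorter than the calculated value.

B: What about the bond it is leaving?

A: That one starts as C9-H9 at 1.10 Å at the reactant end of the path and stands as C9-H9 at 1.21 Å at the transition state.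

B: And the ring closure?

A: The calculation finds C9-C2 at 1.57 Å, against C9-C2 at 1.46 Å at the product end of the path. On this distance, the blind forecast of 2.05 Å for C9-C2 at the transition state is 0.48 Å longer than the calculated value.

B: Lengths are one measure. How far have the bonds come in bond order?

A: A convention before that: by bond order is meant the Wiberg bond order in the IAO basis, by charge the IAO charge, at B3LYP-D3(BJ)/def2-SVP. On that measure C9-C2 has covered 85% of the way to its product bond order at the transition state, while C3-H9 has covered 21% of the way to its product bond order. For the bond that breaks, C9-H9 has covered 33% of the way to its product bond order.

B: Which motion carries the molecule over the top?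

A: The saddle point has a single imaginary frequency of 775i cm-1. Of the stretching of the three forming and breaking bonds in the imaginary mode, C3-H9 makes up 79%, and of the stretching of the three forming and breaking bonds in the imaginary mode, C9-C2 makes up 1%.

B: Does the path show separate stages?

A: In the calculation the path has a single stage, and along the path C9-C2 changes before C3-H9.

B: So where on the way from chain to ring does the saddle point stand?

A: The three forming and breaking bonds have made 46% of their change in bond order on average at the transition state. The blind forecast that the transition state would be late does not hold: the saddle point is central.

B: That leaves the height. Under which convention?

A: For the energy, the level is ωB97M-V/def2-TZVP//B3LYP-D3(BJ)/def2-SVP in the gas phase and the energies are given in electronic energy, unless something else is named; a barrier is counted from the minimum at the reactant end of the path. The two ends of the path are separated by a reaction energy of 22.6 kcal/mol in electronic energy between the minima at the two ends of the path at ωB97M-V/def2-TZVP//B3LYP-D3(BJ)/def2-SVP in the gas phase.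

B: And the climb itself?

A: The step has a barrier in electronic energy above the minimum at the reactant end of the path at ωB97M-V/def2-TZVP//B3LYP-D3(BJ)/def2-SVP in the gas phase that comes to 90.9 kcal/mol. The blind forecast of 68.0 kcal/mol for the barrier in electronic energy above the minimum at the reactant end of the path at ωB97M-V/def2-TZVP//B3LYP-D3(BJ)/def2-SVP in the gas phase lies 22.9 kcal/mol under the calculated value.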